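In the step `CC(=O)N(C)[C@H]1C[C@@H:2]2[CH:1]=[N:5][C@@:3]1(C)[N:9]=[N:7]2>>CC(=O)N(C)[C@H]1C[CH:2]=[CH:1][N:5]=[C:3]1C.[N:7]#[N:9]`, which bonds change between the labelled atoms, and how does its barrier stand among those of its class?

The bonds to break are C3-N9 and N7-C2, and the drawing shows no new bond between atoms that were unbonded. The step drawn here, read from left to right, is a retro-Diels-Alder loss of dinitrogen from the bicyclic adduct of an azine and an alkene. The reactant is a bicycle of eight ring atoms with C2 and C3 as its bridgeheads. Three bridges of two atoms each join them: C1 and N5, linked by a double bond; N7 and N9, also linked by a double bond; and a methylene group next to C2 with a methine carbon next to C3. C2 carries one hydrogen. C3 carries a methyl group. The methine carbon bears an amide nitrogen, which has a methyl and an acetyl group of its own. In the product ring of `CC(=O)N(C)[C@H]1C[CH:2]=[CH:1][N:5]=[C:3]1C`, C3-N5 rises to a double bond, C2-C1 rises to a double bond and C1-N5 drops to a single bond. C3 now bears its methyl group and the double bond to N5, and C2 bears its hydrogen and the double bond to C1. N9 and N7 depart as `N#N`, joined by a triple bond.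

Electronic energies in the gas phase, barriers from the reactant at its lowest located minimum; both levels on geometries from B3LYP-D3(BJ)/def2-SVP. +0.3 kcal/mol: by so much this step's barrier moves from B3LYP/def2-SVP, 7.3 kcal/mol, to B3LYP-D3(BJ)/def2-SVP, 7.6 kcal/mol. For that change the class's median is +0.3 kcal/mol over 376 steps computed alike; eight of ten lie between +0.1 kcal/mol and +0.6 kcal/mol; this step lies inside that span. A small median move, +0.3 kcal/mol: the allowance is what to mind; take the barrier at B3LYP/def2-SVP of a next step computed alike and add the median of its class; the barrier at B3LYP-D3(BJ)/def2-SVP should lie within 0.3 kcal/mol of that: of the steps counted, eight of ten or more bear that out. If nothing is added, this step's barrier at B3LYP/def2-SVP is 0.3 kcal/mol off the one at B3LYP-D3(BJ)/def2-SVP; once the median is added the distance is 0.0 kcal/mol (the sum: 7.6 kcal/mol): within the allowance. This step belongs to the 376 steps counted.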